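Which bonds have to be made and broken in `COC(=O)[C:9]1([C:4](=[O:5])[N-:6][N+:7](C)(C)C)CC1>>COC(=O)[C:9]1([N:6]=[C:4]=[O:5])CC1.C[N:7](C)C`, what sits at the reacting atoms, and what barrier does the calculation give for this step within its class?

The step drawn here, read from left to right, is a Curtius-type rearrangement of an N-acyl aminimide, the carbon group passing from the acyl carbon to nitrogen as the tertiary amine leaves.

C9-N6 forms, while C9-C4 and N6-N7 break. C4-N6 rises to a double bond. The reactant `COC(=O)[C:9]1([C:4](=[O:5])[N-:6][N+:7](C)(C)C)CC1` is neutral overall: N6 carries a formal negative charge, and N7, bonded directly to it, carries a formal positive charge. Besides N6, the partners of N7 are three methyl groups. C4 is a carbonyl carbon, double-bonded to O5, and it stands between C9 and N6. C9 is a member of a cyclopropane ring, whose other two atoms are methylene groups, and C9 also carries a methyl ester group. The product `COC(=O)[C:9]1([N:6]=[C:4]=[O:5])CC1` is an isocyanate, in which C4 has N6 and O5 as its two partners and N6 carries no formal charge. The other product, `C[N:7](C)C`, is trimethylamine, and N7 in it carries no formal charge.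

The geometries are those optimised in the gas phase, and a solvent model enters by single-point energies on them; a barrier is counted from the reactant at its lowest located minimum; every barrier here is an electronic energy at B3LYP-D3(BJ)/def2-SVP. In the gas phase this step's barrier is 34.1 kcal/mol; in a conductor-like polarizable continuum model of acetonitrile it is 40.3 kcal/mol; that makes a shift of +6.2 kcal/mol. Among the steps counted for the class, 33 in all, the same change of medium shifts the barrier by +5.1 kcal/mol in the median, and by +4.3 kcal/mol to +6.0 kcal/mol in eight of ten; this step belongs to those counted and lies above that span. Should a further step of the class come up, the estimate of the barrier in the conductor-like model of acetonitrile is the value in the gas phase plus 5.1 kcal/mol; that estimate has a margin of 0.9 kcal/mol, the span's greatest distance from the median; no error of a continuum model is in that margin, only the spread of the shift. On the present step 34.1 kcal/mol plus 5.1 kcal/mol comes out at 39.2 kcal/mol, and the calculation in the conductor-like model of acetonitrile has 40.3 kcal/mol, a distance of 1.1 kcal/mol, outside the margin; the barrier in the gas phase, left as it is, lies 6.2 kcal/mol from the value computed in the conductor-like model of acetonitrile.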